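Student: If a paper quotes one barrier for this loss of dihydrogen, how does that number differ from one level of theory to another?

Tutor: Let us begin with the bonds. In `CC1=NC[CH2:6][O:3]1` the carbon C6 stands next to the ring oxygen O3 and carries two hydrogens, H6a and H6b. C6-H6a breaks, C6-H6b breaks, and H6a-H6b forms. The two hydrogens leave from the same carbon as `[H][H]`, and what stays is `CC1=NC[C-:6]=[O+:3]1`, drawn with a negative formal charge on C6 and a positive one on O3. In the drawing C6-O3 rises to a double bond. The five-membered ring of the starting molecule keeps all its ring atoms, and the methyl group and the carbon-nitrogen double bond are drawn the same on both sides of the arrow.

At the saddle point C6, H6a and H6b form a ring of three atoms, and the fourth labelled atom, O3, lies outside it, joined to it through C6-O3.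

The saddle point and the minima on both sides of it were optimised at B3LYP-D3(BJ)/def2-SVP. Every other level named below is a single point on those same geometries. Before any energy, the convention: unless something else is named, an energy here is an electronic energy at B3LYP-D3(BJ)/def2-SVP in the gas phase, and a barrier is counted from the minimum at the reactant end of the path.

Two things are open now. What does going from the level of the geometries to each of the other levels do to the barrier? And how high is the barrier at each of them?

The shifts come ahead of the barriers, and I take the levels by name, starting with the one that shares its basis set with the level of the geometries. For that one, in electronic energy in the gas phase, the change from B3LYP-D3(BJ)/def2-SVP to B3LYP/def2-SVP//B3LYP-D3(BJ)/def2-SVP moves the barrier, counted from the minimum at the reactant end of the path, by 0.7 kcal/mol, which counts as about the same. Next comes a level with another basis set: in electronic energy in the gas phase, the change from B3LYP-D3(BJ)/def2-SVP to M06-2X/def2-TZVP//B3LYP-D3(BJ)/def2-SVP raises the barrier, counted from the minimum at the reactant end of the path, by 5.7 kcal/mol. For the remaining level, in electronic energy in the gas phase, the change from B3LYP-D3(BJ)/def2-SVP to ωB97M-V/def2-TZVP//B3LYP-D3(BJ)/def2-SVP raises the barrier, counted from the minimum at the reactant end of the path, by 3.0 kcal/mol.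

Now the barriers themselves, in the same order of levels, so that you can set each one beside its shift. Each belongs to these levels and to this one saddle point, and I give no verdict among them. Here is what the calculation finds: on the geometries optimised at B3LYP-D3(BJ)/def2-SVP, the saddle point's and those of the minima on both sides, the barrier in electronic energy above the minimum at the reactant end of the path in the gas phase comes to 88.9 kcal/mol at B3LYP-D3(BJ)/def2-SVP, 89.6 kcal/mol at B3LYP/def2-SVP, 94.5 kcal/mol at M06-2X/def2-TZVP and 91.9 kcal/mol at ωB97M-V/def2-TZVP.

The reaction energies get a paragraph of their own, again in the same order. Between `CC1=NCCO1` and the two products, the level of the geometries has a reaction energy of 76.1 kcal/mol in electronic energy between the minima at the two ends of the path at B3LYP-D3(BJ)/def2-SVP in the gas phase. The single points then yield a reaction energy of 75.7 kcal/mol in electronic energy between the minima at the two ends of the path at B3LYP/def2-SVP//B3LYP-D3(BJ)/def2-SVP in the gas phase. After that comes a reaction energy of 75.1 kcal/mol in electronic energy between the minima at the two ends of the path at M06-2X/def2-TZVP//B3LYP-D3(BJ)/def2-SVP in the gas phase. The series closes with a reaction energy of 73.4 kcal/mol in electronic energy between the minima at the two ends of the path at ωB97M-V/def2-TZVP//B3LYP-D3(BJ)/def2-SVP in the gas phase.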